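Let us start with what the drawing shows. The reactant is `CC(N)[C:1](=[O:6])[CH:5](O)[OH:9]`. C1 is a ketone carbon, doubly bonded to O6. On one side it carries the carbon that bears the amino group and a methyl group. On the other side it is joined to C5. C5 carries a hydrogen and two hydroxyl groups, and one of these is O9. The product is `CC(N)[C:1]1([OH:9])[O:6][CH:5]1O`, a ring of three atoms made of C1, O6 and C5, with a hydroxyl group on each ring carbon.

What has to happen to the bonds? C1-O9 forms. C5-O6 forms. C5-O9 breaks. C1-O6 drops to a single bond. The hydroxyl group moves from one carbon to its neighbour while the carbonyl oxygen closes onto the carbon that was left. At the transition state the reacting atoms C1, O6, C5 and O9 make a ring of four atoms.

Now, what would one say from the structures alone? The forecaster reasoned that O9 would reach for the carbonyl carbon as in an addition to the carbonyl group, and that the old bond of O9 to C5 would stretch only once that contact had developed. The forecaster expected that the path would run in two stages, with addition to the carbonyl group followed by migration and ring closure. The forecaster judged the small oxygen-laden ring to be less stable than the ketone with its diol, so the transition state should be late. It thought that the saturated neighbour of C1 could offer no help with charge, and that the barrier should therefore be very high.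

Let us walk the path and keep our eyes on three bonds. Two conventions come with us: the bond orders are of Wiberg's kind, in the IAO basis, and the level is B3LYP-D3(BJ)/def2-SVP in the gas phase and the energies are given in electronic energy, unless something else is named; a barrier is counted from the minimum at the reactant end of the path.

We stop on the way to the top and look at where O9 stands between its two carbons, and at how distant O6 still is from C5: at 24% of the stretch of the path in which the bonds change the electronic energy at B3LYP-D3(BJ)/def2-SVP in the gas phase is 48.5 kcal/mol above the minimum at the reactant end of the path, with C1-O9 at 1.90 Å (bond order 0.24), C5-O6 at 2.30 Å (0.07), C5-O9 at 1.84 Å (0.64).

Where is the top of the path? In the calculation the transition state comes at 45% of the stretch of the path in which the bonds change. The climb to it comes out as a barrier of 63.0 kcal/mol in electronic energy above the minimum at the reactant end of the path at B3LYP-D3(BJ)/def2-SVP in the gas phase. On the same geometries the second method yields a barrier of 63.5 kcal/mol in electronic energy above the minimum at the reactant end of the path at ωB97M-V/def2-TZVP//B3LYP-D3(BJ)/def2-SVP in the gas phase. Regarding that height, the blind forecast of 52.0 kcal/mol for the barrier in electronic energy above the minimum at the reactant end of the path at B3LYP-D3(BJ)/def2-SVP in the gas phase lies 11.0 kcal/mol under the calculated value. As to the place of the saddle point, the blind forecast that the transition state would be late does not hold: judged by how far the bond changes have come, the transition state is central.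

What does the ring closure look like at the saddle point? There, at the transition state, C5-O6 is less advanced than C1-O9, and at the transition state, C5-O9 is further along than C5-O6.

Past the top, the thing to watch is O6 and its distance to C5, with O9 now on its new carbon: at 76% of the stretch of the path in which the bonds change the electronic energy at B3LYP-D3(BJ)/def2-SVP in the gas phase is 48.2 kcal/mol above the minimum at the reactant end of the path, with C1-O9 at 1.42 Å (bond order 0.90), C5-O6 at 1.94 Å (0.59), C5-O9 at 2.31 Å (0.06).

Do the bonds change together or one after the other? For the closing of the ring the computed path is clear: along the path C1-O9 changes before C5-O6, and along the path C5-O9 changes before C5-O6. The midpoints of the two bonds of O9 can be set side by side: C5-O9 is half changed at 34% of the stretch of the path in which the bonds change, and C1-O9 is half changed at 41% of that stretch. For this pair of bonds, the blind forecast that C1-O9 would change before C5-O9 along the path has the numbers leaning against it: they put C5-O9 ahead, though not by enough on every measure for a firm call. The forecast that the path would run in two stages does not hold: the path has a single stage.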